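Take `CC(C)[C@@H:8]1[C:9](C)=[CH:6][S:1]1>>CC(C)/[CH:8]=[C:9](\C)[CH:6]=[S:1]`: S1-C8 has to break, and no bond has to form between atoms that were apart. S1-C6 rises to a double bond, C9-C8 rises to a double bond, and C6-C9 drops to a single bond. As drawn, from left to right, this step is a four-electron ring opening of a 2H-thiete.

Before trusting any figure for this step, what has to be known? How high is the saddle point, in which kind of energy, by which method, and how far does the figure move when one of these choices changes? The terms come first: the level is ωB97M-V/def2-TZVP//B3LYP-D3(BJ)/def2-SVP in the gas phase, the energies are given in electronic energy and a barrier is counted from the reactant at its lowest located minimum, unless something else is named. On those terms the climb comes out as a 29.0 kcal/mol barrier in electronic energy above the reactant at its lowest located minimum at ωB97M-V/def2-TZVP//B3LYP-D3(BJ)/def2-SVP in the gas phase.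

A sceptic asks next how far that figure moves. The calculation arrives at a 27.8 kcal/mol barrier in electronic energy with zero-point energy above the reactant at its lowest located minimum at ωB97M-V/def2-TZVP//B3LYP-D3(BJ)/def2-SVP in the gas phase. The barrier, counted from the reactant at its lowest located minimum, falls by 1.2 kcal/mol when electronic energy with zero-point energy takes the place of electronic energy at B3LYP-D3(BJ)/def2-SVP in the gas phase.

And with enthalpy? The climb now stands as a 27.8 kcal/mol barrier in enthalpy above the reactant at its lowest located minimum at ωB97M-V/def2-TZVP//B3LYP-D3(BJ)/def2-SVP in the gas phase. The barrier, counted from the reactant at its lowest located minimum, falls by 1.2 kcal/mol when enthalpy takes the place of electronic energy at B3LYP-D3(BJ)/def2-SVP in the gas phase.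

The free energy of activation is the free-energy difference between the saddle point and the reactant, the quantity that rate theory links to the rate constant of a step. For this ring opening the figure is a 27.3 kcal/mol barrier in free energy (harmonic, 1 atm) above the reactant at its lowest located minimum at ωB97M-V/def2-TZVP//B3LYP-D3(BJ)/def2-SVP in the gas phase. The barrier, counted from the reactant at its lowest located minimum, falls by 1.7 kcal/mol when free energy (harmonic, 1 atm) takes the place of electronic energy at B3LYP-D3(BJ)/def2-SVP in the gas phase.

How are the low modes handled? Grimme's treatment brings a 27.6 kcal/mol barrier in free energy (low modes after Grimme, 1 atm) above the reactant at its lowest located minimum at ωB97M-V/def2-TZVP//B3LYP-D3(BJ)/def2-SVP in the gas phase. The barrier, counted from the reactant at its lowest located minimum, falls by 1.4 kcal/mol when free energy (low modes after Grimme, 1 atm) takes the place of electronic energy at B3LYP-D3(BJ)/def2-SVP in the gas phase.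

The standard state remains to be checked. The step then shows a 27.3 kcal/mol barrier in free energy (harmonic, 1 M) above the reactant at its lowest located minimum at ωB97M-V/def2-TZVP//B3LYP-D3(BJ)/def2-SVP in the gas phase, and beside it stands a 27.6 kcal/mol barrier in free energy (low modes after Grimme, 1 M) above the reactant at its lowest located minimum at ωB97M-V/def2-TZVP//B3LYP-D3(BJ)/def2-SVP in the gas phase. The barrier, counted from the reactant at its lowest located minimum, falls by 1.7 kcal/mol when free energy (harmonic, 1 M) takes the place of electronic energy at B3LYP-D3(BJ)/def2-SVP in the gas phase, and the barrier, counted from the reactant at its lowest located minimum, falls by 1.4 kcal/mol when free energy (low modes after Grimme, 1 M) takes the place of electronic energy at B3LYP-D3(BJ)/def2-SVP in the gas phase.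

What remains is the method: with the geometries kept, what do the other choices give? The barrier in electronic energy above the reactant at its lowest located minimum in the gas phase, always with the saddle point and the minima on both sides as optimised at B3LYP-D3(BJ)/def2-SVP, comes to 23.4 kcal/mol at B3LYP-D3(BJ)/def2-SVP, 21.9 kcal/mol at B3LYP/6-31G(d), 22.9 kcal/mol at B3LYP-D3(BJ)/def2-TZVP, 27.5 kcal/mol at PBE0-D3(BJ)/def2-TZVP and 29.0 kcal/mol at ωB97M-V/def2-TZVP. Each figure can then be set against the starting one. In electronic energy in the gas phase, the change from B3LYP-D3(BJ)/def2-SVP to B3LYP/6-31G(d)//B3LYP-D3(BJ)/def2-SVP lowers the barrier, counted from the reactant at its lowest located minimum, by 1.5 kcal/mol. Next, in electronic energy in the gas phase, the change from B3LYP-D3(BJ)/def2-SVP to B3LYP-D3(BJ)/def2-TZVP//B3LYP-D3(BJ)/def2-SVP moves the barrier, counted from the reactant at its lowest located minimum, by 0.5 kcal/mol: the two values count as about the same. Then, in electronic energy in the gas phase, the change from B3LYP-D3(BJ)/def2-SVP to PBE0-D3(BJ)/def2-TZVP//B3LYP-D3(BJ)/def2-SVP raises the barrier, counted from the reactant at its lowest located minimum, by 4.1 kcal/mol.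

Where does the step lead? The opening has a reaction energy of -3.6 kcal/mol in electronic energy between the minima at the two ends of the path at B3LYP-D3(BJ)/def2-SVP in the gas phase. The opening has a reaction energy of 1.4 kcal/mol in electronic energy between the minima at the two ends of the path at ωB97M-V/def2-TZVP//B3LYP-D3(BJ)/def2-SVP in the gas phase.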